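Which bonds have to be made and which broken between the labelled atoms of `C[c:5]1[n:3][n:1][cH:2][n:4][n:7]1.c1csc([C:8]#[CH:9])c1>>C[C@:5]12[N:3]=[N:1][C@H:2]([N:4]=[N:7]1)[CH:9]=[C:8]2c1cccs1`? As drawn, from left to right, this step is a Diels-Alder reaction of an azine with an alkyne.

Two new bonds are needed, C5-C8 and C2-C9, and each joins a carbon atom of the azine `C[c:5]1[n:3][n:1][cH:2][n:4][n:7]1` to a carbon atom of the alkyne `[CH:9]#[C:8]c1cccs1`. No pair of atoms bonded on the left is parted on the right. The azine is a six-membered ring of four nitrogen atoms and two carbon atoms. Its carbon atoms, C5 and C2, stand opposite each other across the ring, with a methyl group on C5 and a hydrogen atom on C2. In the alkyne, C8 bears a thiophene ring, joined through a ring carbon next to sulfur, and C9 bears a hydrogen atom. The new bond C5-C8 links the methyl-bearing carbon to the thiophene-bearing carbon, and the new bond C2-C9 links the two carbons that bear hydrogen. As drawn, C5-N3, C5-N7, N1-C2 and N4-C2 each drop to a single bond, while N3-N1 and N7-N4 each rise to a double bond. The triple bond C8-C9 is a double bond on the product side. The product `C[C@:5]12[N:7]=[N:4][C@H:2]([CH:9]=[C:8]1c1cccs1)[N:1]=[N:3]2` is one bicyclic molecule with C5 and C2 as its bridgeheads.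

Throughout this class two molecules become one; both reaction energies are differences between the separate, relaxed molecules of the two sides, product side less reactant side; geometries, harmonic frequencies and energies are all computed at B3LYP-D3(BJ)/def2-SVP in the gas phase; the free energies refer to 298.15 K and to ideal gases at 1 atm each; by the entropy term is meant minus the temperature times the step's change of entropy: plus where entropy falls, minus where it rises. This step's reaction energy: -38.5 kcal/mol in electronic energy, -19.6 kcal/mol in free energy; the correction is +18.9 kcal/mol. +16.5 kcal/mol is the entropy term by itself: two freely moving molecules have become one, which trades translation and rotation for vibration; the rest of the correction, +2.4 kcal/mol, is zero-point energy and thermal enthalpy. Over all 30,148 computed steps in which two molecules become one, whatever their class, none larger than 28 non-hydrogen atoms, the corrections have +18.1 kcal/mol as their median, and four in five of them lie from +16.0 kcal/mol to +19.8 kcal/mol; where no class is known, the rule by the count of molecules serves: add 18.1 kcal/mol to the electronic reaction energy and keep a margin of 2.1 kcal/mol. That margin comes from the classes counted, most of them cycloadditions, and does not hold for every class: many steps that join two molecules add only about 15 kcal/mol. Counting this class alone, 182 steps give a median correction of +17.7 kcal/mol, four in five between +15.7 kcal/mol and +19.3 kcal/mol; the step told here stands inside that range. For a further step of the class: add 17.7 kcal/mol to its electronic reaction energy to obtain the one in free energy; margin 2.0 kcal/mol, the greatest distance from the median inside that range; at least four in five of the counted steps lie within it; a margin here is on the correction alone, not on the reaction energy's own accuracy. Here the rule by the count of molecules yields -20.4 kcal/mol and the calculation -19.6 kcal/mol: a gap of 0.8 kcal/mol, inside that rule's margin of 2.1 kcal/mol. With the class known, -38.5 kcal/mol plus 17.7 kcal/mol comes to -20.8 kcal/mol, which leaves 1.2 kcal/mol to the computed -19.6 kcal/mol, inside the class's margin of 2.0 kcal/mol; the nearer estimate is the one by the count of molecules.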